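Good, let us begin at the reactant end of the path, with the structures in front of you. Here is the step as drawn, with its atoms labelled: `CC[C:1]([CH2:5]C)([O-:4])[C:7](C(F)F)=[O:3]>>CC[C:1](=[O:4])[C@@:7](C(F)F)([CH2:5]C)[O-:3]`.

Read the left side with me. What is bonded to C1? Four things: the oxygen O4, which carries the negative charge; an ethyl group; a second ethyl group, attached through its methylene carbon C5; and C7. And what is C7? A carbonyl carbon, double-bonded to O3 and carrying a difluoromethyl group. Now the right side. Where has C5 gone? It stands on C7, which now holds O3, the difluoromethyl group, C5 and C1, and the negative charge sits on O3. And C1? It keeps its other ethyl group and has become a carbonyl carbon with O4. So what has to change? C5-C7 forms and C1-C5 breaks. These are the bonds to keep your eye on. Alongside them, O4-C1 rises to a double bond and C7-O3 drops to a single bond.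

The step drawn here, read from left to right, is an alpha-ketol rearrangement of an alkoxide, a carbon group passing from the carbinol carbon to the carbonyl carbon.

You will want numbers on all this, and for those you need the ground rules. Take this convention: unless something else is named, an energy here is an electronic energy at B3LYP-D3(BJ)/ma-def2-SVP (with p functions on hydrogen) in a conductor-like polarizable continuum model of water and a barrier is counted from the minimum at the reactant end of the path; the geometries were optimised in that medium too. Note one thing as well: the bond orders are of Wiberg's kind, in the IAO basis.

Now put your eye on C5, with C1 and C7. In the calculation, at 1% of the stretch of the path in which the bonds change, the electronic energy at B3LYP-D3(BJ)/ma-def2-SVP (with p functions on hydrogen) in a conductor-like polarizable continuum model of water is 4.2 kcal/mol above the minimum at the reactant end of the path, with C5-C7 at 2.36 Å (bond order 0.04), C1-C5 at 1.60 Å (0.88).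

Where does the transition state lie? 46% of the stretch of the path in which the bonds change lies before the transition state.

How high does the path climb there? The calculation gives a barrier of 14.5 kcal/mol in electronic energy above the minimum at the reactant end of the path at B3LYP-D3(BJ)/ma-def2-SVP (with p functions on hydrogen) in a conductor-like polarizable continuum model of water. Beside it stands a barrier of 17.7 kcal/mol in electronic energy above the minimum at the reactant end of the path at ωB97M-V/def2-TZVP//B3LYP-D3(BJ)/ma-def2-SVP (with p functions on hydrogen) in a conductor-like polarizable continuum model of water.

How far have the two bonds come at that saddle point? At the transition state the two forming and breaking bonds stand, on average, at 42% of their change in bond order; under 40% counts as early and over 60% as late, so it is central; the per cent of the stretch measures something else, the place on the way.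

Do the two bonds move as one, or one after the other? Along the path C1-C5 changes before C5-C7. You can pin that to the stretch: C1-C5 reaches half of its change at 43% of the stretch of the path in which the bonds change, and C5-C7 reaches half of its change at 63% of that stretch. As for the profile, the path has a single stage.

Now go on past the transition state and look again at C5, between C7 and C1. Here the calculation has it that at 76% of the stretch of the path in which the bonds change, the electronic energy at B3LYP-D3(BJ)/ma-def2-SVP (with p functions on hydrogen) in a conductor-like polarizable continuum model of water is 7.2 kcal/mol above the minimum at the reactant end of the path, with C5-C7 at 1.90 Å (bond order 0.65), C1-C5 at 2.31 Å (0.11). At 76% of that stretch the path is not yet at its end: the energy there lies 16.7 kcal/mol above the minimum at the product end of the path. The step has a reaction energy that comes to -9.5 kcal/mol in electronic energy between the minima at the two ends of the path at B3LYP-D3(BJ)/ma-def2-SVP (with p functions on hydrogen) in a conductor-like polarizable continuum model of water.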